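For the step `[CH:3]#[N+:1][O-:7].COC(=O)[C:4]#[C:2]C(F)(F)F>>COC(=O)[c:4]1[o:7][n:1][cH:3][c:2]1C(F)(F)F`, which bonds change, and how high is the barrier?

The ring of atoms in which the bonds change has five members at the saddle point: C3, N1, O7, C4 and C2. Three of these atoms come from `[CH:3]#[N+:1][O-:7]`, a chain of three heavy atoms. C3 carries one hydrogen, C3-N1 is drawn as a triple bond, N1 bears a formal positive charge, and O7, singly bonded to N1, bears a formal negative charge. The other two atoms come from `COC(=O)[C:4]#[C:2]C(F)(F)F`, where C2 and C4 are the carbons of a triple bond. C4 carries the methyl ester group through its carbonyl carbon, and C2 carries the trifluoromethyl group. The ends of the three-atom chain are C3 and O7, and the ends of the triple bond are C2 and C4, so a new ring can close between the two partners.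

The product `COC(=O)[c:4]1[o:7][n:1][cH:3][c:2]1C(F)(F)F` shows which end meets which. C3 is bonded to C2, the carbon with the trifluoromethyl group, and O7 is bonded to C4, the carbon with the ester group. Two bonds form, C3-C2 and O7-C4, and none of the drawn bonds breaks. The new ring is an isoxazole, with O7 and N1 as neighbours and with C3 still bearing its hydrogen. C3-N1 and C2-C4, both triple bonds in the reactants, are ring bonds in the product, and N1-O7 is a ring bond there too. The product is drawn with no formal charge on N1 or O7. The ester group and the trifluoromethyl group stay intact, and all five bond changes belong to this one step. What remains is the height of the saddle point on the way to this ring.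

No structure was relaxed in a solvent: each number there rests on single points at the gas-phase geometries and is set against the gas phase; energies are electronic, at B3LYP-D3(BJ)/def2-SVP, the barrier counted from the complex of the two partners; 0.5 kcal/mol or less counts as about the same.

The calculation gives a barrier of 12.7 kcal/mol in the gas phase.

The conductor-like model lowers the barrier by 0.1 kcal/mol in acetonitrile and leaves it unchanged to the tenth of a kcal/mol in toluene: both count as about the same as in the gas phase.

C4 and C2 are the two atoms of `COC(=O)C#CC(F)(F)F` inside the ring of the saddle point.

SMD lowers the barrier by 0.2 kcal/mol in acetonitrile and raises it by 0.1 kcal/mol in toluene: both count as about the same as in the gas phase.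

For each solvent the two continuum models, the conductor-like one and SMD, give barriers within 0.5 kcal/mol of each other.

By charge is meant the IAO charge.

The labelled atoms are C3, N1 and O7 of `[CH:3]#[N+:1][O-:7]` and C4 and C2 of `COC(=O)[C:4]#[C:2]C(F)(F)F` as drawn; at them the bonds C3-C2 and O7-C4 form, and the bonds N1-O7, C3-N1 and C2-C4 are the ones whose order changes.

Signs aside, the labelled atoms bear 0.17 e less charge at the transition state than at the reactant end of the path.

Take 100 steps computed alike whose labelled atoms bear over 0.10 e less charge, signs aside, at the transition state: acetonitrile in the conductor-like model lowers the barrier in 31 of them, leaves it about the same in 37 and raises it in 32; this step is among the 37 with about the same barrier; in SMD acetonitrile leaves this step's barrier about the same.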